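Look at the groups on the reacting atoms in `[H]/N=N/[N:1](O)[CH2:7][O:3][CH:5]=C>>[O:3]=[CH2:7].[H]/N=N/[N:1](O)[CH:5]=C`: N1 carries a hydroxyl group and a two-nitrogen chain with a nitrogen-nitrogen double bond, ending in a hydrogen; C7 is a methylene carbon lying between N1 and O3; and C5 is the inner carbon of the vinyl group on O3. The class of this step gathers steps that start from one molecule, drawn from two public data sets and recomputed at one level, in each of which, as here, a carbon-nitrogen bond forms, a carbon-nitrogen bond breaks, a carbon-oxygen bond breaks and a carbon-oxygen single bond becomes a double bond. The sorting looks at the changing bonds and at which of them share an atom, at nothing beyond in the molecule; the members hold up to 10 non-hydrogen atoms. What are you looking at, then? One open-chain molecule on the left, with no ring in the drawing, and two molecules on the right. Which bonds change? Between the labelled atoms, N1-C5 forms, C5-O3 breaks, C7-N1 breaks and C7-O3 rises to a double bond. How do these four atoms connect at the saddle point? N1, C7, O3 and C5 form a ring of four atoms there. What is new in the products? C7 and O3 now make up formaldehyde, `[CH2:7]=[O:3]`, with C7 bearing only O3 and its two hydrogens, and O3 bearing only C7. In `[H]/N=N/[N:1](O)[CH:5]=C`, the vinyl group stands directly on N1, and C5 bears nitrogen where it bore oxygen. B3LYP-D3(BJ)/def2-SVP, gas phase, for energies, geometries and harmonic frequencies alike; in this class one molecule passes through the saddle point, and both barriers count from the minimum at the reactant end of the path. Vibrations keep half a quantum each even at absolute zero: the zero-point energy; its change on the way to the saddle point goes into the barrier. A correction of -2.9 kcal/mol leads from this step's barrier of 73.1 kcal/mol in electronic energy to 70.2 kcal/mol with zero-point energy. The class is counted over 123 steps: their median correction is -1.9 kcal/mol, and four in five of them fall between -2.9 kcal/mol and -1.2 kcal/mol; the step told here lies at the lower end of that range. A margin of 1.0 kcal/mol around the electronic barrier less 1.9 kcal/mol took in at least four in five of these steps: keep it for a further step. For this step the median correction gives 71.2 kcal/mol, the computed barrier 70.2 kcal/mol: a gap of 1.0 kcal/mol, inside the margin.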